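How does the addition of `CO[c:5]1[cH:2][cH:8][cH:4]o1` to `O=Cc1cc(F)cc(F)c1` change when the methoxy group on C5 is replaced by methylthio, as in `CSc1ccco1`?

In `CO[c:5]1o[cH:4][cH:8][cH:2]1` the methoxy group sits directly on C5, an atom that gains a bond. C4, the unsubstituted carbon on the other side of the ring oxygen, carries only hydrogen. The aldehyde `Fc1cc(F)cc([CH:6]=[O:9])c1` brings C6 and O9, with the difluorinated ring on C6. The reaction of the methoxy member is drawn as `CO[c:5]1o[cH:4][cH:8][cH:2]1.Fc1cc(F)cc([CH:6]=[O:9])c1>>CO[C@@:5]12O[C@@H:4]([CH:8]=[CH:2]1)[C@H:6](c1cc(F)cc(F)c1)[O:9]2`. Two bonds form, C4-C6 and C5-O9. C8-C2 rises to a double bond, C4-C8 and C2-C5 drop to single bonds, and C6-O9 drops to a single bond. At the transition state the reacting atoms form a ring of six atoms, exo in both members.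

From the structures one would expect the furan ring to act as the diene and the carbonyl as its partner. The forecaster reasoned that the two ring fluorines would make the aldehyde electron-poor. It reasoned that a methoxy group would be a strong lone-pair donor and would raise the diene's occupied orbital. The forecaster expected a methylthio group to activate the ring more weakly because the sulfur orbitals would overlap less well with the carbon framework. The forecaster concluded that the methoxy furan would have the lower barrier and guessed a figure for the gap.

The setting, unless another is named: electronic energy, ωB97M-V/def2-TZVP//B3LYP-D3(BJ)/def2-SVP, the gas phase, with a barrier measured from the separated molecules. The blind forecast that the methoxy member would have the lower barrier holds: the barrier in electronic energy above the separated molecules at ωB97M-V/def2-TZVP//B3LYP-D3(BJ)/def2-SVP in the gas phase for the methoxy member, 14.8 kcal/mol, is lower than that for the methylthio member, 21.2 kcal/mol. In the calculation, the barrier in electronic energy above the separated molecules at ωB97M-V/def2-TZVP//B3LYP-D3(BJ)/def2-SVP in the gas phase of the methylthio member lies 6.4 kcal/mol above that of the methoxy member. On the size of this gap, the blind forecast of 2.0 kcal/mol for the gap by which the methoxy member would lie below the other, both barriers taken in electronic energy above the separated molecules at ωB97M-V/def2-TZVP//B3LYP-D3(BJ)/def2-SVP in the gas phase, came out 4.4 kcal/mol too small.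

The group stands on C5. The next bond to ask about is C5-O9. The bond orders are of Wiberg's kind, in the IAO basis, at B3LYP-D3(BJ)/def2-SVP. For this bond, the share of its change in bond order that C5-O9 has made at the transition state of the methylthio member, 40%, is larger than that at the transition state of the methoxy member, 34%. Turning to C4-C6, the two members are about the same in the share of its change in bond order that C4-C6 has made and the synchronicity, all at the transition state. Within each member, at the transition state of the methoxy member, C5-O9 is less advanced than C4-C6, and at the transition state of the methylthio member, C5-O9 is less advanced than C4-C6. Taking both forming bonds at once, on average the two forming bonds stand at 50% of their change in bond order at the transition state of the methoxy member, and on average the two forming bonds stand at 55% of their change in bond order at the transition state of the methylthio member. Along the path, the transition state is central in both members.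

Now the far end of the step: the reaction energy in electronic energy between the separate, relaxed molecules of the two sides at ωB97M-V/def2-TZVP//B3LYP-D3(BJ)/def2-SVP in the gas phase for the methylthio member, 2.0 kcal/mol, is higher than that for the methoxy member, -4.7 kcal/mol. Back at the barriers, the barrier in electronic energy above the separated molecules at B3LYP-D3(BJ)/def2-SVP in the gas phase for the methoxy member, 14.2 kcal/mol, is lower than that for the methylthio member, 20.7 kcal/mol.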